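`CO[C:9]1=[C:4](C)[CH2:3][S:5](=O)(=O)[CH2:2]1>>CO[C:9]([C:4](C)=[CH2:3])=[CH2:2].O=[S:5]=O`

`COc1cccc([C:9]2=[C:4](C)[CH2:3][S:5](=O)(=O)[CH2:2]2)c1>>COc1cccc([C:9]([C:4](C)=[CH2:3])=[CH2:2])c1.O=[S:5]=O`

Taken from left to right as drawn, the one reaction is a cheletropic loss of sulfur dioxide from a 3-sulfolene to a diene and so is the other.

One group separates the two reactions: the group on C9 is methoxy in the methoxy member and 3-methoxyphenyl in the 3-methoxyphenyl member. On the left-hand side, each member is a single molecule with a five-membered ring: C9, C4, C3, S5, C2, with C2 bonded back to C9. S5 is the sulfur and carries two oxygens, C3 and C2 are methylene carbons, C4 carries a methyl group, and C4 and C9 share the ring's double bond. On the right-hand side, each member is two separate molecules: sulfur dioxide, made of S5 and its two oxygens, and an open-chain diene.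

The bond changes are identical in the two members. C3-S5 breaks and C2-S5 breaks, so the ring is open and S5 has no bond to carbon on the right-hand side. C3-C4 rises to a double bond, C9-C2 rises to a double bond, and C4-C9 drops to a single bond.

C9 is one of the atoms whose bonds change, and the varied group is on C9 on each side. In the methoxy member, the methoxy oxygen is bonded directly to C9. In the 3-methoxyphenyl member, a carbon of the benzene ring is bonded to C9, and the methoxy group on that ring stands meta to this carbon.

Right-hand side less left-hand side, taken between the separate, relaxed molecules of the two sides: that is either member's reaction energy; the same structures, those optimised at B3LYP-D3(BJ)/def2-SVP, are used at both levels; only the level changes; the reaction energies stay electronic and in the gas phase; lower means further towards the negative; at 1.0 kcal/mol or less apart, two reaction energies are too close to call.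

At B3LYP-D3(BJ)/def2-SVP, 5.0 kcal/mol is computed as the reaction energy of the methoxy member, 10.9 kcal/mol as that of the 3-methoxyphenyl member: a difference of 5.9 kcal/mol, and the methoxy member lies lower.

The reaction energies at B3LYP-D3(BJ)/def2-TZVP are 10.8 kcal/mol (the methoxy member) and 16.2 kcal/mol (the 3-methoxyphenyl member): a difference of 5.4 kcal/mol, and the methoxy member lies lower.

The difference, the 3-methoxyphenyl member's reaction energy less the methoxy member's, is itself a reaction energy: that of a formal exchange, the 3-methoxyphenyl member's reaction run forwards and the methoxy member's run backwards.

As the level changes, the methoxy member's reaction energy shifts by +5.8 kcal/mol, the 3-methoxyphenyl member's by +5.3 kcal/mol; the difference was +5.9 kcal/mol and becomes +5.4 kcal/mol: a change of 0.5 kcal/mol.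

From 293 reactions of this class 397 pairs were formed and counted: by size, reaction energies shift by 4.3 kcal/mol in the median and differences change by 0.5 kcal/mol; eight in ten differences change by no more than 1.1 kcal/mol; a lower member can be named at B3LYP-D3(BJ)/def2-SVP in 300 pairs: at B3LYP-D3(BJ)/def2-TZVP the same member is lower in 274, the other in none, and the call is too close in 26; this pair was itself counted.

In the case of one more pair from this class, the difference at B3LYP-D3(BJ)/def2-SVP serves as the estimate at B3LYP-D3(BJ)/def2-TZVP, to within 1.1 kcal/mol eight times out of ten; of the 300 ranked pairs the ranking survives in 274; one reaction energy alone shifts by 4.3 kcal/mol in the median, at least double the 0.5 kcal/mol of a difference; agreement between the two settings is counted; the accuracy of either level is a separate matter.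

In this pair the difference changes by 0.5 kcal/mol, within the rule's 1.1 kcal/mol; the ranking is the same both times: the methoxy member lies lower at B3LYP-D3(BJ)/def2-SVP and at B3LYP-D3(BJ)/def2-TZVP.

How often such an estimate holds was counted on some computed cases of the class; for further cases it may hold less often.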